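`CS[C:4](=O)[O:9]/[CH:2]=[CH:8]\[CH:1]=[N:6]\C`

A: How far does the barrier of this step differ from one level of theory to another?

B: Start with what is drawn. The carbonyl carbon C4 carries a methylthio group and a doubly bonded oxygen, and its remaining bond goes to O9. O9 sits on C2, which is double-bonded to C8. C8 is joined to C1, and C1 is double-bonded to N6, which bears a methyl group. The whole step reads `CS[C:4](=O)[O:9]/[CH:2]=[CH:8]\[CH:1]=[N:6]\C>>CS[C:4](=O)[N:6](C)/[CH:1]=[CH:8]\[CH:2]=[O:9]`. The step drawn here, read from left to right, is a 1,5-shift of an acyl group from oxygen to nitrogen. Comparing the two sides, N6-C4 forms and O9-C4 breaks. C1-C8 rises to a double bond, and so does C2-O9. N6-C1 drops to a single bond, and so does C8-C2.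

The saddle point and the minima on both sides were optimised at B3LYP-D3(BJ)/def2-SVP, in the gas phase, and each further level here is a single point on those geometries. Three questions are open. How high is the saddle point above the reactant? What energy lies between the two sides? How far does each number differ from level to level?

Barriers are counted from the reactant at its lowest located minimum; unless something else is named they are given in electronic energy, in the gas phase, at B3LYP-D3(BJ)/def2-SVP. For the saddle point, the calculation gives a barrier of 12.0 kcal/mol in electronic energy above the reactant at its lowest located minimum at B3LYP-D3(BJ)/def2-SVP in the gas phase. The two sides are set apart by a reaction energy in electronic energy between the separate, relaxed molecules of the two sides at B3LYP-D3(BJ)/def2-SVP in the gas phase that comes to -12.3 kcal/mol.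

Next comes B3LYP-D3(BJ)/6-31G(d), the second basis set on these geometries. Here the saddle point stands at a barrier of 13.2 kcal/mol in electronic energy above the reactant at its lowest located minimum at B3LYP-D3(BJ)/6-31G(d)//B3LYP-D3(BJ)/def2-SVP in the gas phase. For the two sides, this single point yields a reaction energy in electronic energy between the separate, relaxed molecules of the two sides at B3LYP-D3(BJ)/6-31G(d)//B3LYP-D3(BJ)/def2-SVP in the gas phase that comes to -10.0 kcal/mol. Set against B3LYP-D3(BJ)/def2-SVP, B3LYP-D3(BJ)/6-31G(d)//B3LYP-D3(BJ)/def2-SVP raises the barrier, counted from the reactant at its lowest located minimum, by 1.2 kcal/mol, both in electronic energy in the gas phase.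

The remaining level is PBE0-D3(BJ)/def2-TZVP. Its single point places the saddle point at a barrier of 13.3 kcal/mol in electronic energy above the reactant at its lowest located minimum at PBE0-D3(BJ)/def2-TZVP//B3LYP-D3(BJ)/def2-SVP in the gas phase. The two sides now show a reaction energy in electronic energy between the separate, relaxed molecules of the two sides at PBE0-D3(BJ)/def2-TZVP//B3LYP-D3(BJ)/def2-SVP in the gas phase that comes to -11.3 kcal/mol. Set against B3LYP-D3(BJ)/def2-SVP, PBE0-D3(BJ)/def2-TZVP//B3LYP-D3(BJ)/def2-SVP raises the barrier, counted from the reactant at its lowest located minimum, by 1.4 kcal/mol, both in electronic energy in the gas phase.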